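`C[NH:7][CH:3]=O.N/[CH:5]=[N:6]\O`

Student: How high is the barrier of this step, and how far does the number depend on the level at which it is evaluated?

Tutor: Begin with the ring. At the saddle point the reacting atoms C3, C5, N6 and N7 form a ring of four atoms, and every change of the step lies on its edges. Read them off the labelled equation `C[NH:7][CH:3]=O.N/[CH:5]=[N:6]\O>>C[NH:7][N:6](O)[CH:5](N)[CH:3]=O`. In the formamide `C[NH:7][CH:3]=O`, N7 carries a methyl group and is bonded to the formyl carbon C3. In `N/[CH:5]=[N:6]\O`, C5 bears an amino group and is doubly bonded to N6, which bears a hydroxyl group. N7-C3 breaks. C3-C5 forms, and N7-N6 forms. The double bond C5-N6 drops to a single bond. In the product `C[NH:7][N:6](O)[CH:5](N)[CH:3]=O` the formyl group stands on C5 and the methylamino group on N6, so the two atoms of the former double bond now lie between C3 and N7.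

Now to your question, which needs a convention for the energies: unless something else is named, an energy here is an electronic energy at B3LYP-D3(BJ)/def2-SVP in the gas phase, and a barrier is counted from the separated molecules. The saddle point and the minima on both sides were optimised at B3LYP-D3(BJ)/def2-SVP, and there the step shows an 80.3 kcal/mol barrier in electronic energy above the separated molecules at B3LYP-D3(BJ)/def2-SVP in the gas phase.

What do the two other levels give as single points on those same structures? Take them by name, one at a time. The calculation finds an 89.1 kcal/mol barrier in electronic energy above the separated molecules at M06-2X/def2-TZVP//B3LYP-D3(BJ)/def2-SVP in the gas phase. As for the shift, set against B3LYP-D3(BJ)/def2-SVP, M06-2X/def2-TZVP//B3LYP-D3(BJ)/def2-SVP raises the barrier, counted from the separated molecules, by 8.9 kcal/mol, both in electronic energy in the gas phase. Next comes an 87.1 kcal/mol barrier in electronic energy above the separated molecules at ωB97M-V/def2-TZVP//B3LYP-D3(BJ)/def2-SVP in the gas phase. Here, set against B3LYP-D3(BJ)/def2-SVP, ωB97M-V/def2-TZVP//B3LYP-D3(BJ)/def2-SVP raises the barrier, counted from the separated molecules, by 6.8 kcal/mol, both in electronic energy in the gas phase.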